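`C[C:2](=[O:4])[C@@H:3](C1OCCO1)[SiH3:5]`

I start with what is drawn. C2 carries a methyl group and the carbonyl oxygen O4. C3 stands next to C2. C3 carries one hydrogen, the silyl group with Si5, and a dioxolane ring. The methyl group and the ring stay as they are on both sides of the arrow. I write the step down: `C[C:2](=[O:4])[C@@H:3](C1OCCO1)[SiH3:5]>>C/[C:2]([O:4][SiH3:5])=[CH:3]\C1OCCO1`.

As drawn, from left to right, this step is a 1,3-shift of a silyl group from carbon to oxygen.

I read off the bonds. Si5-O4 forms. Si5-C3 breaks. C3-C2 gains double-bond character. C2-O4 drops to a single bond. That settles what has to happen. What remains is how it happens and at what cost.

I take up the forecaster's reasoning from these structures. The forecaster pictured silicon reaching toward O4 while still bound to C3. It reasoned that the lone pair on O4 would attack silicon, and that the Si5-C3 bond would then release. The forecaster expected Si5-O4 to change before Si5-C3. It argued that twisting the acyl group into position would push the barrier up. The forecaster expected a central transition state. The path should run in one smooth stage through one saddle.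

Now I go to the calculation. What follows is electronic energy at B3LYP-D3(BJ)/def2-SVP in the gas phase wherever nothing else is named, with each barrier counted from the minimum at the reactant end of the path. By bond order is meant the Wiberg bond order in the IAO basis, by charge the IAO charge.

Where does the transition state lie? The transition state comes at 56% of the stretch of the path in which the bonds change. The blind forecast that the transition state would be central holds: judged by how far the bond changes have come at the transition state, 54% on average (under 40% early, over 60% late), the transition state is central; the per cent of the stretch says where it lies on the way, which is another measure.

I look at Si5 and its two partners, O4 and C3, at that saddle. 56% into the stretch of the path in which the bonds change, the electronic energy at B3LYP-D3(BJ)/def2-SVP in the gas phase stands at 30.2 kcal/mol above the minimum at the reactant end of the path; Si5-O4 is 1.91 Å long (bond order 0.46), Si5-C3 is 2.26 Å long (0.41).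

Next I want the height of the saddle. The calculation gives a barrier of 26.7 kcal/mol in electronic energy above the minimum at the reactant end of the path at ωB97M-V/def2-TZVP//B3LYP-D3(BJ)/def2-SVP in the gas phase. The path's own level has a barrier of 30.2 kcal/mol in electronic energy above the minimum at the reactant end of the path at B3LYP-D3(BJ)/def2-SVP in the gas phase. The blind forecast of 36.0 kcal/mol for the barrier in electronic energy above the minimum at the reactant end of the path at B3LYP-D3(BJ)/def2-SVP in the gas phase lies 5.8 kcal/mol over the calculated value.

Do the two bonds change together or one after the other? Si5-O4 is half changed at 51% of the stretch of the path in which the bonds change. Si5-C3 is half changed at 55% of that stretch. The blind forecast that Si5-O4 would change before Si5-C3 along the path stays open: the calculation does not settle it.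

As for the shape of the whole path, the forecast that the path would run in one stage holds: the path runs in one stage.

I go back to Si5-O4 and Si5-C3 once more, at the last point I will read. 99% into the stretch of the path in which the bonds change, the electronic energy at B3LYP-D3(BJ)/def2-SVP in the gas phase stands at 11.9 kcal/mol above the minimum at the reactant end of the path; Si5-O4 is 1.72 Å long (bond order 0.75), Si5-C3 is 2.67 Å long (0.05). At 99% of that stretch the path is not yet at its end: the energy there lies 15.8 kcal/mol above the minimum at the product end of the path. The step comes with a -3.9 kcal/mol reaction energy in electronic energy between the minima at the two ends of the path at B3LYP-D3(BJ)/def2-SVP in the gas phase.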